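`CC(/C=C/c1c(O)c2c(oc3c([C@@H](C=C(C)C)Oc4cc(OC)ccc4-3)c2=O)[c:5]c1OC[CH:1]=[CH2:3])C`

A: C5 is a ring carbon with no hydrogen drawn on it. One of its neighbours bears the allyloxy group, and the other bears the ring oxygen. C1 is the inner alkene carbon of the allyl group, and C3 is its terminal methylene. The step is `CC(/C=C/c1c(O)c2c(oc3c([C@@H](C=C(C)C)Oc4cc(OC)ccc4-3)c2=O)[c:5]c1OC[CH:1]=[CH2:3])C>>c1(c2c(-c3c(O[C@@H]2C=C(C)C)cc(cc3)OC)oc2c1c(c(c1OC[C@H:1]([CH2:3])[c:5]12)/C=C/C(C)C)O)=O`

B: Which bonds change?

A: One bond forms, C1-C5, and none breaks. C3-C1 becomes a single bond, and C3 stands as a methylene end outside the new ring. The drawing shows a five-membered ring closure by an aryl radical onto an allyl group.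

B: What would one expect from these structures?

A: The forecaster reasoned that an aryl radical with its electron in an orbital of much s character should be very reactive. It argued that trading the alkene pi bond for a strong carbon-carbon bond should release much energy. The transition state should then come early, and the barrier should stay low. It expected the short tether to help and the turning of the allyl group to add some cost. C1-C5 should be long at an early transition state, and the ring geometry should shorten it somewhat.

B: What does the forming bond look like at the transition state?

A: The computed structure shows a C1-C5 length of 2.36 Å in the transition structure. The forecast of 2.27 Å for C1-C5 came out 0.09 Å too short.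

B: And the alkene bond?

A: The three pictures give C3-C1 of length 1.32 Å at the path's reactant end, C3-C1 at 1.34 Å at the saddle and C3-C1 at 1.49 Å in the path's last minimum. The ring bond shows C1-C5 measuring 1.51 Å in the path's last minimum.

B: What is the barrier?

A: For this question, energies are gas-phase electronic energy, counted from the path's first minimum. The origin of the energies and geometries is a neural network potential named OrbMol v2. The computation gives a 3.0 kcal/mol barrier. The blind guess of 5.0 kcal/mol for the barrier lay 2.0 kcal/mol too high. The barrier comes from a single initial conformer.

B: Where does the step finish?

A: The energy balance of the step comes out as a -35.8 kcal/mol reaction energy from one end of the path to the other. The potential approximates ωB97M-V/def2-TZVPD.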